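Bonds to sort out in `COC(=O)C[N+:8](=[CH2:6])[O-:7].CN(C)/[CH:9]=[CH:2]/C#N>>COC(=O)C[N:8]1[CH2:6][C@H:9](N(C)C)[C@@H:2](C#N)[O:7]1`: C6-C9 forms, and O7-C2 forms. C6-N8 drops to a single bond. C9-C2 drops to a single bond. As drawn, from left to right, this step is a 1,3-dipolar cycloaddition of a nitrone to an alkene.

Now the atoms, straight off the drawing. In `[CH2:6]=[N+:8]([O-:7])CC(=O)OC` the methylene carbon C6 is double-bonded to N8, which carries the formal plus charge. O7 is bonded to N8 and carries the formal minus charge. The third substituent on N8 is a methylene group linked to the methyl ester group. In `CN(C)/[CH:9]=[CH:2]/C#N` C9 holds the dimethylamino group, C2 holds the cyano group, and each of these two carbons has one hydrogen.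

The product `COC(=O)C[N:8]1[CH2:6][C@H:9](N(C)C)[C@@H:2](C#N)[O:7]1` has a five-membered ring that runs N8, C6, C9, C2, O7 and back to N8, and both formal charges are gone. The first partner brings C6, N8 and O7 to that ring; the second brings C9 and C2. C6 is joined to C9 and O7 to C2, so the amine carbon takes the methylene end and the cyano carbon takes the oxygen. The ester arm stays on N8, the dimethylamino group on C9 and the cyano group on C2. C9 and C2 are both stereocentres in the drawing. The transition state studied here is the exo one, with the cyano group as reference group, and its reacting atoms form a ring of five atoms.

Conventions for these notes: unless something else is named, an energy here is an electronic energy at B3LYP-D3(BJ)/def2-SVP in the gas phase and a barrier is counted from the complex of the two partners. Also, by bond order is meant the Wiberg bond order in the IAO basis.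

The contacts to watch are C6-C9 and O7-C2: once 2% of the stretch of the path in which the bonds change lies behind, the electronic energy at B3LYP-D3(BJ)/def2-SVP in the gas phase has come to 13.4 kcal/mol above the complex of the two partners; C6-C9 measures 2.60 Å (bond order 0.06), O7-C2 measures 2.59 Å (0.04).

Where does the transition state lie? The transition state is reached at 48% of the stretch of the path in which the bonds change.

How high is it? The calculation arrives at a barrier that comes to 28.0 kcal/mol above the complex of the two partners, in electronic energy at B3LYP-D3(BJ)/def2-SVP in the gas phase. Right beside it stands a barrier that comes to 31.0 kcal/mol above the complex of the two partners, in electronic energy at ωB97M-V/def2-TZVP//B3LYP-D3(BJ)/def2-SVP in the gas phase.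

How far have the bond changes come at the transition state? Judged by how far the bond changes have come at the transition state, 43% on average (under 40% early, over 60% late), the transition state is central; the per cent of the stretch says where it lies on the way, which is another measure. The path has a single stage.

How do C6-C9 and O7-C2 stand near the close of the stretch? Once 97% of the stretch of the path in which the bonds change lies behind, the electronic energy at B3LYP-D3(BJ)/def2-SVP in the gas phase has come to 7.2 kcal/mol above the complex of the two partners; C6-C9 measures 1.57 Å (bond order 0.94), O7-C2 measures 1.60 Å (0.84).

At 97% of that stretch the path is not yet at its end: the energy there lies 8.1 kcal/mol above the minimum at the product end of the path. For the whole step the calculation has a reaction energy that comes to -0.9 kcal/mol between the minima at the two ends of the path, in electronic energy at B3LYP-D3(BJ)/def2-SVP in the gas phase. This step's reaction energy is better taken from ωB97M-V/def2-TZVP, which on the same geometries gives -11.7 kcal/mol.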